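What sits on the reacting atoms of `CCC[C@@H:3]([CH:6]=[CH2:4])[O:8][C:5](OC)=[CH2:2]`? C3 carries a propyl chain, O8 and C6, and C6 is double-bonded to the methylene end C4. O8 is bonded to C5, and C5 carries a methoxy group and is double-bonded to the methylene end C2. As drawn, C2 and C4 are unbonded. The chair E-alkene path starts from the mirror image, `C=C[C@@H](CCC)OC(=C)OC`, but the hand is arbitrary: either enantiomer can take any of the paths.

The change is drawn as `CCC[C@@H:3]([CH:6]=[CH2:4])[O:8][C:5](OC)=[CH2:2]>>CCC/[CH:3]=[CH:6]/[CH2:4][CH2:2][C:5](OC)=[O:8]`. C2-C4 forms and O8-C3 breaks. C5-O8 rises to a double bond and C3-C6 rises to a double bond, while C2-C5 drops to a single bond and C6-C4 drops to a single bond.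

Is this one road or several? The bonds are the same on every path, and at each transition state the reacting atoms form a ring of six atoms. The paths go by name: boat or chair for that ring, E-alkene or Z-alkene for the product. The E-alkene product is `CCC/C=C/CCC(=O)OC`, the Z-alkene product `CCC/C=C\CCC(=O)OC`. What has to be known before anything can be said? How far have the changing bonds come at each transition state? How high is each barrier over one common zero? And which of the two bonds, the forming one or the breaking one, stands further along?

The first question needs a measure. By bond order is meant the Wiberg bond order in the IAO basis, by charge the IAO charge, at B3LYP-D3(BJ)/def2-SVP.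

Start with the boat E-alkene path. On average the two forming and breaking bonds stand at 36% of their change in bond order at the transition state of the boat E-alkene path, with a synchronicity of 0.59 at the transition state of the boat E-alkene path. And the chair Z-alkene path? On average the two forming and breaking bonds stand at 36% of their change in bond order at the transition state of the chair Z-alkene path, with a synchronicity of 0.67 at the transition state of the chair Z-alkene path. What of the boat Z-alkene path? On average the two forming and breaking bonds stand at 37% of their change in bond order at the transition state of the boat Z-alkene path, with a synchronicity of 0.61 at the transition state of the boat Z-alkene path. That leaves the chair E-alkene path. On average the two forming and breaking bonds stand at 35% of their change in bond order at the transition state of the chair E-alkene path, with a synchronicity of 0.66 at the transition state of the chair E-alkene path.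

How high does each path go? The zero has to be fixed before any height means anything. Barriers are counted from the reactant at its lowest located minimum; unless something else is named they are given in electronic energy, in the gas phase, at ωB97M-V/def2-TZVP//B3LYP-D3(BJ)/def2-SVP. The calculation starts with a 26.7 kcal/mol barrier in electronic energy above the reactant at its lowest located minimum at ωB97M-V/def2-TZVP//B3LYP-D3(BJ)/def2-SVP in the gas phase on the boat E-alkene path. Next comes a 27.0 kcal/mol barrier in electronic energy above the reactant at its lowest located minimum at ωB97M-V/def2-TZVP//B3LYP-D3(BJ)/def2-SVP in the gas phase on the chair Z-alkene path. Then comes a 27.9 kcal/mol barrier in electronic energy above the reactant at its lowest located minimum at ωB97M-V/def2-TZVP//B3LYP-D3(BJ)/def2-SVP in the gas phase on the boat Z-alkene path. The fourth figure is a 24.0 kcal/mol barrier in electronic energy above the reactant at its lowest located minimum at ωB97M-V/def2-TZVP//B3LYP-D3(BJ)/def2-SVP in the gas phase on the chair E-alkene path.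

How do the two E-alkene paths stand against each other? The chair E-alkene path is favoured over the boat E-alkene path, of the paths computed. As for the gap, going from the boat E-alkene path to the chair E-alkene path lowers the barrier in electronic energy above the reactant at its lowest located minimum at ωB97M-V/def2-TZVP//B3LYP-D3(BJ)/def2-SVP in the gas phase by 2.7 kcal/mol, from 26.7 kcal/mol to 24.0 kcal/mol. And across all four paths? The lowest barrier in electronic energy above the reactant at its lowest located minimum at ωB97M-V/def2-TZVP//B3LYP-D3(BJ)/def2-SVP in the gas phase in the series is 24.0 kcal/mol, on the chair E-alkene path. The series spans a range of 3.9 kcal/mol between the lowest and the highest value of the barrier in electronic energy above the reactant at its lowest located minimum at ωB97M-V/def2-TZVP//B3LYP-D3(BJ)/def2-SVP in the gas phase in the series. Set against the two Z-alkene paths in turn, going from the chair Z-alkene path to the chair E-alkene path lowers the barrier in electronic energy above the reactant at its lowest located minimum at ωB97M-V/def2-TZVP//B3LYP-D3(BJ)/def2-SVP in the gas phase by 3.0 kcal/mol, from 27.0 kcal/mol to 24.0 kcal/mol. Going from the boat Z-alkene path to the chair E-alkene path lowers the barrier in electronic energy above the reactant at its lowest located minimum at ωB97M-V/def2-TZVP//B3LYP-D3(BJ)/def2-SVP in the gas phase by 3.9 kcal/mol, from 27.9 kcal/mol to 24.0 kcal/mol.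

Which of the remaining barriers lie close? The barrier in electronic energy above the reactant at its lowest located minimum at ωB97M-V/def2-TZVP//B3LYP-D3(BJ)/def2-SVP in the gas phase on the boat E-alkene path, 26.7 kcal/mol, and that on the chair Z-alkene path, 27.0 kcal/mol, are about the same. The barrier in electronic energy above the reactant at its lowest located minimum at ωB97M-V/def2-TZVP//B3LYP-D3(BJ)/def2-SVP in the gas phase on the chair Z-alkene path, 27.0 kcal/mol, and that on the boat Z-alkene path, 27.9 kcal/mol, are about the same.

What then of the transition states themselves? The transition state is early in all four paths. Which of the two bonds has come further on each path? At the transition state of the boat E-alkene path, C2-C4 is less advanced than O8-C3, and at the transition state of the chair Z-alkene path, O8-C3 is further along than C2-C4. O8-C3 is further along than C2-C4 at the transition state of the boat Z-alkene path, and at the transition state of the chair E-alkene path, O8-C3 is further along than C2-C4.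

One check is left on the two E-alkene paths: the calculation also has a 21.1 kcal/mol barrier in electronic energy above the reactant at its lowest located minimum at B3LYP-D3(BJ)/def2-SVP in the gas phase on the boat E-alkene path, beside a 19.1 kcal/mol barrier in electronic energy above the reactant at its lowest located minimum at B3LYP-D3(BJ)/def2-SVP in the gas phase on the chair E-alkene path.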